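Which bonds have to be made and broken in `FC(F)[C:2]#[N+:8][S-:3].C[C:7](c1cccnc1)=[CH2:1]>>C[C@@:7]1(c2cccnc2)[C:2](C(F)F)=[N:8][S:3][CH2:1]1`, and how high is the barrier of this step?

The step drawn here, read from left to right, is a 1,3-dipolar cycloaddition of a nitrile sulfide to an alkene.

Start with the two new bonds, C2-C7 and S3-C1, each of which joins one molecule to the other. No bond breaks outright in this step. Two bonds lose order: the triple bond C2-N8 becomes a double bond, and the double bond C7-C1 drops to a single bond.

Now take each molecule in turn. The nitrile sulfide is a chain of three heavy atoms, C2, N8 and S3, in that sequence. C2 carries a difluoromethyl group and is triply bonded to N8. N8 bears a positive formal charge and S3 a negative one, and S3 has no bond other than the one to N8.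

In the alkene, C7 bears a methyl group and a pyridine ring, joined through the ring carbon meta to the pyridine nitrogen. C1 is a methylene end with two hydrogens. One alkene carbon therefore carries both substituents and the other carries none. The two ends of the chain are the atoms that react: C2 meets the substituted carbon C7, and S3 meets the methylene end C1.

The product is a single five-membered ring, closed by the two new bonds, and it has no formal charges. C7 now bears four carbon substituents and is a stereocentre, drawn with one configuration. C2 keeps its difluoromethyl group, and S3 now bears C1 as well as N8. The pyridine ring stands unchanged as a substituent.

Geometries from B3LYP-D3(BJ)/def2-SVP; on them electronic energies in the gas phase, barriers from the complex of the two partners. The two molecules first bind to a complex that lies 10.9 kcal/mol below them at B3LYP-D3(BJ)/def2-SVP; from the separated molecules the saddle point stands at 1.4 kcal/mol: the barriers here count from the complex, where the climb starts. The depth of the complex is no sharp number here: in a double-zeta basis close partners borrow each other's basis functions, and that lowers both the complex and the transition state by a few kcal/mol against the separated molecules. From B3LYP-D3(BJ)/def2-SVP to ωB97M-V/def2-TZVP this step's barrier goes from 12.3 kcal/mol to 14.4 kcal/mol: by +2.1 kcal/mol. Among the 667 steps of its class computed alike the median move is +2.8 kcal/mol; between +1.7 kcal/mol and +4.0 kcal/mol lie eight of ten: this step lies inside that span. What to allow for on a next step of this class computed alike: 1.2 kcal/mol around the barrier at B3LYP-D3(BJ)/def2-SVP with the class's median added, as in eight of ten or more of these steps. For this step too the sum came within the allowance: 15.1 kcal/mol, 0.7 kcal/mol from its barrier at ωB97M-V/def2-TZVP; taken as it is, the barrier at B3LYP-D3(BJ)/def2-SVP misses that at ωB97M-V/def2-TZVP by 2.1 kcal/mol; this step is itself among the 667 steps counted.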